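Which bonds change in `COC(=O)C[C:4]#[N+:5][S-:3].C/[CH:6]=[CH:8]/OC(F)(F)F>>COC(=O)C[C:4]1=[N:5][S:3][C@H:8](OC(F)(F)F)[C@H:6]1C`, and what does the drawing place at each reacting atom?

As drawn, from left to right, this step is a 1,3-dipolar cycloaddition of a nitrile sulfide to an alkene.

Two bonds have to be made, C4-C6 and S3-C8, and no bond has to be broken outright. C4-N5 is drawn triple in the nitrile sulfide and double in the product, and C6-C8 drops to a single bond. The nitrile sulfide is a chain of three atoms, C4, N5 and S3, with a formal positive charge on N5 and a formal negative charge on S3. Its carbon end, C4, carries a methylene group, and that methylene is joined to the carbonyl carbon of a methyl ester. The alkene carries a methyl group on C6 and a trifluoromethoxy group on C8, attached through its oxygen; each of these two carbons also holds one hydrogen, and the two groups are drawn trans across the double bond. Of the two alkene carbons, the one with the methyl group is the partner of C4, and the one with the oxygen is the partner of S3. The product is a single five-membered ring of C4, N5, S3, C8 and C6, and it carries no formal charges. In that ring, sulfur is bonded to N5 and C8, while C6 and C8 are stereocentres, each drawn with a defined configuration.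

All barriers rest on electronic energies from B3LYP-D3(BJ)/def2-SVP; a barrier is counted from the separated molecules; the geometries are those optimised in the gas phase, and a solvent model enters by single-point energies on them. The barrier of this step is 2.9 kcal/mol in the gas phase, 6.8 kcal/mol in a conductor-like polarizable continuum model of acetonitrile: the change of medium shifts the barrier by +3.9 kcal/mol. Across the 570 steps counted in this class, this change of medium moves the barrier by +2.6 kcal/mol in the median; +1.7 kcal/mol to +4.4 kcal/mol covers eight of ten steps; this step belongs to those counted and lies within that span. For a further step that belongs to this class, to get the barrier in the conductor-like model of acetonitrile, add 2.6 kcal/mol to the one in the gas phase; the margin on that is 1.8 kcal/mol, the farthest that the span runs from its median; no error of a continuum model is in that margin, only the spread of the shift; at 1.8 kcal/mol the margin is over half of the median's 2.6 kcal/mol: the rule says which way the barrier shifts rather than how far. Taking this step as the case, 2.9 kcal/mol plus 2.6 kcal/mol is 5.5 kcal/mol; the barrier computed in the conductor-like model of acetonitrile is 6.8 kcal/mol, so that 1.3 kcal/mol lies between the two, inside the margin; had nothing been added, 3.9 kcal/mol would lie between the two.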